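The 3-chlorophenyl member is `Clc1cccc([C@H:9]2[CH:3]=[CH:7][CH2:2][N:8]=[N:4]2)c1>>Clc1cccc(/[CH:9]=[CH:3]/[CH:7]=[CH2:2])c1.[N:8]#[N:4]`, and the 3-furyl member is `c1cc([C@H:9]2[CH:3]=[CH:7][CH2:2][N:8]=[N:4]2)co1>>c1cc(/[CH:9]=[CH:3]/[CH:7]=[CH2:2])co1.[N:4]#[N:8]`.

One class holds both reactions shown: taken from left to right as drawn, either one is a retro-Diels-Alder loss of dinitrogen from a 3,6-dihydropyridazine to a diene.

In the 3-chlorophenyl member and the 3-furyl member alike, the left-hand side is a single molecule, a six-membered ring of four carbon atoms and two nitrogen atoms. The right-hand side of each is two molecules: an open-chain diene and dinitrogen. The same changes of bonding separate the two sides in both members. C9-N4 and C2-N8 are gone, and with them the ring. C9-C3, a single bond on the left-hand side, is a double bond on the right-hand side, and so is C7-C2. C3-C7, drawn double on the left-hand side, is a single bond on the right-hand side. N8-N4 is a double bond on the left-hand side and a triple bond on the right-hand side. The one group that differs stands on C9: a 3-chlorophenyl group in the 3-chlorophenyl member, a 3-furyl group in the 3-furyl member. Each is joined through a ring carbon atom. On the left-hand side, C9 is a ring atom bonded to N4 and C3, so the group sits directly on an atom whose bonds change. On the right-hand side it sits on C9 again, now one end of the diene, and C2, the other end, carries no such group.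

The reaction energies compared are electronic ones, from the single level B3LYP-D3(BJ)/def2-SVP; either member's reaction energy is a difference between the separate, relaxed molecules of the two sides: right-hand side less left-hand side; reactants and products keep their gas-phase structures, and the solvent model is applied to these in a single-point calculation; lower means more negative or less positive, and a lower member is named only where the two differ by more than 1.0 kcal/mol.

In the gas phase, -37.7 kcal/mol is computed as the reaction energy of the 3-chlorophenyl member, -39.1 kcal/mol as that of the 3-furyl member, so that the 3-furyl member lies 1.4 kcal/mol lower.

The 3-chlorophenyl member has a reaction energy of -35.3 kcal/mol in a conductor-like polarizable continuum model of acetonitrile, the 3-furyl member one of -36.7 kcal/mol, so that the 3-furyl member lies 1.4 kcal/mol lower.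

The difference, the 3-furyl member's reaction energy less the 3-chlorophenyl member's, is what a formal exchange would cost or give: the 3-furyl member's reaction forwards together with the 3-chlorophenyl member's backwards.

The shifts from the gas phase to the conductor-like model of acetonitrile are +2.4 kcal/mol (the 3-chlorophenyl member) and +2.4 kcal/mol (the 3-furyl member); the difference is -1.4 kcal/mol both times: unchanged to the tenth.

For 315 counted pairs from 253 reactions of the class, the median sizes are 3.2 kcal/mol for the shift of a reaction energy and 0.4 kcal/mol for the change of a difference; in eight pairs out of ten the change stays at 0.8 kcal/mol or less; 240 pairs can be ranked in the gas phase, and in the conductor-like model of acetonitrile the ranking is unchanged in 221, reversed in 1 and lost, as too close, in 18; this pair was itself counted for the class.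

If a pair is a new one of this class, the difference in the gas phase is kept as the estimate in the conductor-like model of acetonitrile, with 0.8 kcal/mol either way covering eight cases out of ten; the lower member stays the lower in 221 of 240 pairs that can be ranked; one reaction energy alone shifts by 3.2 kcal/mol in the median, at least double the 0.4 kcal/mol of a difference; what is measured is the change of medium, not the error of the continuum model.

The rule holds exactly here: the difference is the same to the tenth at both settings; and the 3-furyl member keeps the lower reaction energy from the gas phase to the conductor-like model of acetonitrile.

How often such an estimate holds was counted on some computed cases of the class; for further cases it may hold less often.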